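How high is the barrier when a vinyl amine meets an alkene that bears an amino group and a hydroxyl group, and what margin should I keep on a further step of this sort?

Start with the drawing, `C=[CH:2][N:5](C)C.N/[CH:3]=[CH:4]\O>>C=[CH:2][CH:3](N)[CH:4](O)[N:5](C)C`: one molecule has a dimethylamino group on C2, and the other has an amino group on C3 and a hydroxyl group on C4. Sorted by what happens to the bonds, this step stands with steps that start from two molecules, from a public data set, recomputed at one level, in which likewise a carbon-carbon bond forms, a carbon-nitrogen bond forms, a carbon-nitrogen bond breaks and a carbon-carbon double bond becomes a single bond. Of a structure only the changing bonds, and which of them have an atom in common, decide on membership; 10 non-hydrogen atoms is the largest member's size.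

Take the first molecule, `C=[CH:2][N:5](C)C`. Its nitrogen, N5, carries two methyl groups, and C2 carries one hydrogen and a double bond to a methylene end. In the second molecule, `N/[CH:3]=[CH:4]\O`, C3 and C4 are joined by a double bond, and each of them carries one hydrogen.

Two bonds form in this step, and one breaks. The new bond C2-C3 joins the two molecules. N5-C2 breaks, and the new bond N5-C4 gives the dimethylamino group a fresh carbon. C3-C4 drops to a single bond. At the saddle point, C2, C3, C4 and N5 form a ring of four atoms. The product is `C=[CH:2][CH:3](N)[CH:4](O)[N:5](C)C`: C4 now bears the hydroxyl group and the dimethylamino group on one carbon, and C3 bears the amino group and C2 with its methylene end.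

B3LYP-D3(BJ)/def2-SVP for energies, geometries and harmonic frequencies alike, ideal gases at 298.15 K and 1 atm each; in this class two molecules meet at the saddle point, and barriers count from the separated molecules. To the electronic barrier are added the changes in zero-point energy and thermal enthalpy and the entropy term, which is minus the temperature times the change in entropy. +13.9 kcal/mol: that is the correction of this step, whose barrier is 46.7 kcal/mol in electronic energy and 60.6 kcal/mol in free energy. By itself the entropy term is +14.4 kcal/mol: two molecules that moved freely are one unit at the saddle point, and that motion is now vibration. +14.1 kcal/mol is the median correction over 210 of the class's steps, and +12.6 kcal/mol to +15.5 kcal/mol holds four in five of them; the step told here lies inside that range. For a further step of the class: its electronic barrier plus 14.1 kcal/mol, margin 1.5 kcal/mol: enough in at least four of five counted steps. Tried on this step: 46.7 kcal/mol and 14.1 kcal/mol add up to 60.8 kcal/mol; the calculation gives 60.6 kcal/mol: 0.2 kcal/mol off, inside the margin.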